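`CC(C)[C@@H:6]1[C:4](C)=[CH:7][S:2]1>>CC(C)/[CH:6]=[C:4](\C)[CH:7]=[S:2]`

`CC(C)O[C@@H:6]1[C:4](C)=[CH:7][S:2]1>>CC(C)O/[CH:6]=[C:4](\C)[CH:7]=[S:2]`

The two reactions shown share their class: either one, taken from left to right as drawn, is a four-electron ring opening of a 2H-thiete.

Same core in both: each left-hand side is a four-membered ring of one sulfur and three carbons, and each right-hand side is an open chain. On the left, S2 is bonded to C6 and C7, C6 is bonded to C4, and C4 is joined to C7 by a double bond. On the right, S2-C6 is gone: the ring is open, and S2 stands at the end of the chain. C4-C6 rises to a double bond, S2-C7 rises to a double bond, and C7-C4 drops to a single bond. The one group that changes sits directly on C6, an atom whose bonds change, on both sides. In the isopropyl member, a carbon of the isopropyl group is the atom on C6. In the isopropoxy member, the oxygen of the isopropoxy group is the atom on C6, and the isopropyl part is one atom further off.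

Two reaction energies within 1.0 kcal/mol of each other are too close to call; otherwise the more negative one is named as the lower; both reaction energies are defined alike: the difference between the reactant and the product, each at its lowest located minimum, with the left-hand side subtracted; the reaction energies compared are electronic ones, for the gas phase; at neither level is a structure relaxed again: reactants and products stand as optimised at B3LYP-D3(BJ)/def2-SVP.

At B3LYP-D3(BJ)/def2-SVP, -7.2 kcal/mol is computed as the reaction energy of the isopropyl member, -15.8 kcal/mol as that of the isopropoxy member; the isopropoxy member's reaction energy is the lower of the two, by 8.6 kcal/mol.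

The isopropyl member's reaction energy at ωB97M-V/def2-TZVP amounts to -2.3 kcal/mol, the isopropoxy member's to -9.6 kcal/mol: a difference of 7.3 kcal/mol, and the isopropoxy member lies lower.

On paper, the isopropoxy member's reaction forwards and the isopropyl member's backwards add up to an exchange, whose energy is the isopropoxy member's reaction energy less the isopropyl member's.

The step from B3LYP-D3(BJ)/def2-SVP to ωB97M-V/def2-TZVP changes the reaction energy of the isopropyl member by +4.9 kcal/mol and that of the isopropoxy member by +6.2 kcal/mol: the difference goes from -8.6 kcal/mol to -7.3 kcal/mol, a change of 1.3 kcal/mol.

For this class the count runs over 54 pairs, which draw on 45 reactions: a pair's difference changes by a median of 1.0 kcal/mol, against 6.2 kcal/mol for a reaction energy alone, both as sizes; in eight pairs out of ten the change is 1.8 kcal/mol or less; ranking is possible at B3LYP-D3(BJ)/def2-SVP for 40 pairs: at ωB97M-V/def2-TZVP the ranking comes out the same in 35, opposite in none, too close to call in 5; this pair was itself counted.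

For a pair of the class that was not counted, estimate the difference at ωB97M-V/def2-TZVP by the one at B3LYP-D3(BJ)/def2-SVP; eight times out of ten the two lie within 1.8 kcal/mol; of the 40 ranked pairs the ranking survives in 35; for a single reaction energy the median shift is 6.2 kcal/mol, two times the difference's 1.0 kcal/mol or more; agreement between the two settings is counted; the accuracy of either level is a separate matter.

This pair's own difference changes by 1.3 kcal/mol between the two settings, within the rule's 1.8 kcal/mol; and the isopropoxy member keeps the lower reaction energy from B3LYP-D3(BJ)/def2-SVP to ωB97M-V/def2-TZVP.

How often such an estimate holds was counted on some computed cases of the class; for further cases it may hold less often.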